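We begin with what the forecaster could see: two structures, the bonds marked to change, the level and the medium, and nothing at all from the calculation. Let us put the same thing on the board: `n1cnc2n(cnc2c1N)[C@@H]1O[C:7]2[C@H]([C@H]1O)O[C:5]([CH:3]=2)[C@H](C(=O)O)O.[CH2:2]=[CH:4]C(OC)=O>>[C@H]12[C@H]([C@H](n3cnc4c(N)ncnc34)O[C:7]1=[CH:3][C@:5]([CH2:2][CH:4]C(OC)=O)(O2)[C@H](C(=O)O)O)O`. The step is an addition of a carbon radical to an alkene that bears an acceptor group. In the substrate, C5 is drawn as the radical carbon, and it carries a ring oxygen, C3 and the side chain with its hydroxy and acid groups. C3 is joined to C7 by the drawn double bond. In the methyl acrylate, C2 is the unsubstituted end of the double bond, and C4 bears the ester group. Between the two sides of the board, C5-C2 forms and C2-C4 falls to a single bond. In the product, the radical is drawn on C4.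

Now we retell the reasoning. The forecaster reasoned that the radical at C5 was strongly stabilised by the ring oxygen and by delocalisation through C3 to C7. It reasoned that this stabilisation would be lost on addition, so the step should be only weakly exothermic. The forecaster argued that polar matching between a nucleophilic radical and an electron-poor alkene should help the barrier. It thought that building a quaternary centre at C5 and losing conjugation should work against that help. The forecaster assumed that the entropy penalty should stay moderate for partners that begin associated. It judged that tightening those partners should still add to the free energy barrier. The forecaster expected a somewhat later transition state than for reactive alkyl radicals because the reaction should be weakly exothermic. It thought the substituents at C5 should hold the partners apart in the forming C5-C2 bond. From all this the forecaster inferred a free energy barrier and a length for C5-C2.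

We turn to the calculation. Energies are gas-phase free energy (low modes treated after Grimme, 298 K, 1 atm), measured from the complex of both partners. The neural network potential OrbMol v2 provided the geometries and energies.

How high is the climb? We write down a barrier that comes to 11.0 kcal/mol. The blind forecast of 14.0 kcal/mol for the barrier turned out 3.0 kcal/mol too high. Beneath it on the board goes a reaction energy of -8.5 kcal/mol from the first minimum to the last. The start is one located arrangement of the partners, in one conformer, which need not be the lowest.

Now the geometry, one bond at a time. For the double bond of the methyl acrylate, we have C2-C4 measuring 1.33 Å at the start of the path, C2-C4 at 1.36 Å in the transition state and C2-C4 at 1.48 Å at the product end of the path. On the substrate side, the computation gives a C3-C5 length of 1.37 Å at the path's reactant end, C3-C5 at 1.45 Å in the transition state and C3-C5 at 1.52 Å at the end of the path. Its neighbour in the ring shows C7-C3 of length 1.39 Å at the path's reactant end, C7-C3 at 1.34 Å in the transition structure and C7-C3 at 1.32 Å in the path's last minimum.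

That leaves the new bond. We write down C5-C2 at 1.55 Å at the product end of the path, and beside it C5-C2 at 2.19 Å in the transition state. The guess of 2.22 Å for C5-C2 ended up 0.03 Å too long. The potential aims to copy ωB97M-V with def2-TZVPD.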